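What happens when this cyano-substituted cyclopentadiene meets this thiocarbonyl compound, and how high is the barrier?

Let us begin with the groups at the reacting atoms, which can be read straight off the drawing: `N#C[C:4]1=[CH:8][CH:2]=[CH:1]C1.C[C:7](c1ncco1)=[S:9]>>C[C@:7]1(c2ncco2)[C@H:1]2C[C@:4](C#N)([CH:8]=[CH:2]2)[S:9]1`. As drawn, from left to right, this step is a hetero-Diels-Alder reaction of a diene with a thiocarbonyl compound.

The diene is `N#C[C:4]1=[CH:8][CH:2]=[CH:1]C1`, a five-membered carbon ring. Its two ends are C4 and C1, and the ring methylene stands next to both. C4 carries the cyano group and is doubly bonded to C8. C1 carries one hydrogen and is doubly bonded to C2. C8 and C2, each with one hydrogen, link the two double bonds.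

The thiocarbonyl partner is `C[C:7](c1ncco1)=[S:9]`. Its carbon, C7, carries a methyl group and an oxazole ring, attached through the ring carbon that lies between nitrogen and oxygen. Its sulfur, S9, is doubly bonded to C7 and carries nothing else.

Two bonds form: C1-C7 joins one diene end to the thiocarbonyl carbon, and C4-S9 joins the cyano-bearing end to sulfur. C1-C2, C8-C4 and C7-S9 each drop to a single bond, and C2-C8 rises to a double bond. New in the product, `C[C@@:7]1(c2ncco2)[S:9][C@@:4]2(C#N)[CH:8]=[CH:2][C@@H:1]1C2`, is a bicycle in which a two-atom bridge of S9 and C7 spans C4 and C1 across the old ring. C7 now bears the methyl group, the oxazole ring, S9 and C1, and C4 bears the cyano group, S9, C8 and the methylene.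

Barriers from the separated molecules, in electronic energy, in the gas phase, on geometries optimised at B3LYP-D3(BJ)/def2-SVP. This step's barrier reads 11.3 kcal/mol at M06-2X/def2-TZVP and 10.8 kcal/mol at ωB97M-V/def2-TZVP, a move by -0.5 kcal/mol. Over 148 steps of the class, computed alike, that change has a median of +0.6 kcal/mol; its middle eight tenths run from -0.5 kcal/mol to +1.2 kcal/mol: this step lies at the lower edge of that span. In size the class's median move, +0.6 kcal/mol, stays under the allowance, so the allowance matters more; on a next step computed alike the M06-2X/def2-TZVP barrier and the class's median together estimate the barrier that ωB97M-V/def2-TZVP would give, allowance 1.1 kcal/mol: it held in eight of ten or more of these steps. By themselves this step's two barriers differ by 0.5 kcal/mol; the median puts the sum at 11.9 kcal/mol, a distance of 1.1 kcal/mol: within the allowance; on this step the median added makes the miss larger, not smaller. This step is itself among the 148 steps counted.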